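`CC[CH:7]=[N+:9]=[N-:2].CCOC(=O)[C:5]#[CH:1]`

Two bonds have to be made, C7-C1 and N2-C5, and neither exists at the start. Nothing is drawn as broken outright, and nothing here is granted until the structures have been read. The reaction as drawn is `CC[CH:7]=[N+:9]=[N-:2].CCOC(=O)[C:5]#[CH:1]>>CCOC(=O)[C:5]1=[CH:1][C@@H:7](CC)[N:9]=[N:2]1`.

On the left stands `CC[CH:7]=[N+:9]=[N-:2]`: C7 carries the ethyl group and one hydrogen, N9 is the middle nitrogen, and N2 is the terminal nitrogen with the formal negative charge. Its partner is `CCOC(=O)[C:5]#[CH:1]`: C5 carries the ester group, C1 carries the terminal hydrogen, and a triple bond joins the two. On the right stands `CCOC(=O)[C:5]1=[CH:1][C@@H:7](CC)[N:9]=[N:2]1`, a ring of five atoms that runs C7, C1, C5, N2, N9 and back to C7. Read against the drawing, C7-N9 drops to a single bond. C1-C5, a triple bond on the left, is a double bond on the right.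

The step drawn here, read from left to right, is a 1,3-dipolar cycloaddition of a diazo compound to an alkyne.

Two conventions need fixing before any claim can be tested. By bond order is meant the Wiberg bond order in the IAO basis, by charge the IAO charge. Energies are given in electronic energy at B3LYP-D3(BJ)/def2-SVP in the gas phase and a barrier is counted from the complex of the two partners, unless something else is named.

Where does the transition state lie? The transition state lies at 27% of the stretch of the path in which the bonds change.

Take C7-C1 and N2-C5: how long are they in this part of the stretch? 26% into the stretch of the path in which the bonds change, the electronic energy at B3LYP-D3(BJ)/def2-SVP in the gas phase stands at 10.7 kcal/mol above the complex of the two partners; C7-C1 is 2.17 Å long (bond order 0.32), N2-C5 is 2.55 Å long (0.15).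

How high is the barrier itself? The calculation gives a barrier that comes to 10.7 kcal/mol in electronic energy above the complex of the two partners at B3LYP-D3(BJ)/def2-SVP in the gas phase. Beside it stands a barrier that comes to 12.1 kcal/mol in electronic energy above the complex of the two partners at ωB97M-V/def2-TZVP//B3LYP-D3(BJ)/def2-SVP in the gas phase.

A sceptic asks next about the two new bonds: which of them has come further at the transition state? At the transition state, N2-C5 is less advanced than C7-C1.

Is that transition state early or late? Early or late is judged here by the bond orders: on average the two forming bonds have come 23% of their way at the transition state (early under 40%, late over 60%), which makes it early; the place on the way, in per cent of the stretch, is a second measure.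

Do C7-C1 and N2-C5 change together, or one after the other? Along the path C7-C1 changes before N2-C5.

At what point of the stretch does each new bond reach the midpoint of its change? C7-C1 reaches half of its change at 37% of the stretch of the path in which the bonds change, and N2-C5 reaches half of its change at 65% of that stretch.

The path has a single stage.

What has become of C7-C1 and N2-C5 at the close of the stretch? 99% into the stretch of the path in which the bonds change, the electronic energy at B3LYP-D3(BJ)/def2-SVP in the gas phase stands at 42.1 kcal/mol below the complex of the two partners; C7-C1 is 1.52 Å long (bond order 1.00), N2-C5 is 1.54 Å long (0.99).

The path goes on beyond the point at 99% of that stretch: the energy there is still 11.1 kcal/mol above the minimum at the product end of the path. Last comes a reaction energy that comes to -53.2 kcal/mol in electronic energy between the minima at the two ends of the path at B3LYP-D3(BJ)/def2-SVP in the gas phase.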